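Before any figure is quoted, what do the drawings themselves say? The diene `CS(=O)(=O)[C:5]([CH:9]=[CH2:2])=[CH2:1]` carries a methylsulfonyl group on C5, an inner carbon of its four-carbon chain; C1 and C2 are its two methylene ends, and C9 bears only hydrogen. The partner `O=C[C:6](Cl)=[CH2:3]` has a chlorine atom and a formyl group on C6, while C3 is a plain methylene end. In the product `CS(=O)(=O)[C:5]1=[CH:9][CH2:2][CH2:3][C@@:6](Cl)(C=O)[CH2:1]1` a six-membered ring is drawn. C2-C3 forms and C1-C6 forms. C9-C5 rises to a double bond, while C2-C9, C5-C1 and C3-C6 each drop to a single bond. At the saddle point the reacting atoms form a ring of six atoms, endo, with the diene s-cis.

How high is the barrier? A sceptic has to ask back: in which kind of energy, and counted from where? The convention comes in one sentence: what follows is electronic energy at ωB97M-V/def2-TZVP on geometries from B3LYP-D3(BJ)/def2-SVP in the gas phase wherever nothing else is named, with each barrier counted from the separated molecules. On these terms the saddle point stands at a barrier in electronic energy above the separated molecules at ωB97M-V/def2-TZVP//B3LYP-D3(BJ)/def2-SVP in the gas phase that comes to 13.0 kcal/mol.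

What does the vibrating molecule add at absolute zero? According to the frequencies, going from electronic energy to electronic energy with zero-point energy at B3LYP-D3(BJ)/def2-SVP in the gas phase raises the barrier, counted from the separated molecules, by 1.6 kcal/mol. The result is a barrier in electronic energy with zero-point energy above the separated molecules at ωB97M-V/def2-TZVP//B3LYP-D3(BJ)/def2-SVP in the gas phase that comes to 14.6 kcal/mol.

What does thermal energy do to the figure? In the calculation, going from electronic energy to enthalpy at B3LYP-D3(BJ)/def2-SVP in the gas phase moves the barrier, counted from the separated molecules, by 1.0 kcal/mol, which counts as about the same. Quoted this way, the step has a barrier in enthalpy above the separated molecules at ωB97M-V/def2-TZVP//B3LYP-D3(BJ)/def2-SVP in the gas phase that comes to 14.0 kcal/mol.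

Two molecules become one species at the saddle point; what does the free energy make of that? Here going from electronic energy to free energy (harmonic, 1 atm) at B3LYP-D3(BJ)/def2-SVP in the gas phase raises the barrier, counted from the separated molecules, by 14.9 kcal/mol. The same saddle point now carries a barrier in free energy (harmonic, 1 atm) above the separated molecules at ωB97M-V/def2-TZVP//B3LYP-D3(BJ)/def2-SVP in the gas phase that comes to 27.9 kcal/mol.

The harmonic formula handles very soft vibrations poorly; how much hangs on their treatment? With the other treatment, going from electronic energy to free energy (low modes after Grimme, 1 atm) at B3LYP-D3(BJ)/def2-SVP in the gas phase raises the barrier, counted from the separated molecules, by 15.7 kcal/mol. That yields a barrier in free energy (low modes after Grimme, 1 atm) above the separated molecules at ωB97M-V/def2-TZVP//B3LYP-D3(BJ)/def2-SVP in the gas phase that comes to 28.7 kcal/mol.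

One choice remains, the standard state. For a free energy of dissolved species, the standard state is the reference concentration of one mole per litre assigned to every species, in place of the reference pressure of an ideal gas. What does this change do to the harmonic figure? For this reference, going from electronic energy to free energy (harmonic, 1 M) at B3LYP-D3(BJ)/def2-SVP in the gas phase raises the barrier, counted from the separated molecules, by 13.0 kcal/mol. The computed value is a barrier in free energy (harmonic, 1 M) above the separated molecules at ωB97M-V/def2-TZVP//B3LYP-D3(BJ)/def2-SVP in the gas phase that comes to 26.0 kcal/mol. And with both choices made at once, the soft modes treated after Grimme and the concentration reference, the step shows a barrier in free energy (low modes after Grimme, 1 M) above the separated molecules at ωB97M-V/def2-TZVP//B3LYP-D3(BJ)/def2-SVP in the gas phase that comes to 26.8 kcal/mol.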